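Let us read the two molecules before anything else. The diene is `Br/[CH:7]=[CH:6]/[CH:9]=[CH2:4]`: a bromine sits on C7, and the other terminus, C4, is a plain methylene end. Between them stand C6 and C9, each with one hydrogen. The partner is `N#C/[CH:2]=[CH:8]/Cl`: the cyano group sits on C2 and the chlorine on C8, across the double bond from one another.

What must happen to reach `N#C[C@@H:2]1[CH2:4][CH:9]=[CH:6][C@@H:7](Br)[C@H:8]1Cl`? Two bonds form. C4-C2 forms, joining the methylene end to the carbon that bears the cyano group. C7-C8 forms, joining the carbon with bromine to the carbon with chlorine. Inside the diene, C4-C9 drops to a single bond, and C6-C7 drops to a single bond. C9-C6 rises to a double bond. In the other partner, C2-C8 drops to a single bond. The product as drawn is a cyclohexene with three neighbouring substituted carbons, bearing cyano, chlorine and bromine in turn.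

And the saddle point? There the reacting atoms form a ring of six atoms, and the approach is exo. The saddle point and the minima on both sides were optimised at B3LYP-D3(BJ)/def2-SVP in the gas phase; each further level is a single point on those structures.

Now you can ask the questions that matter today. How high is the barrier of this step? And how much does the answer depend on the level you name with it? Before any number, one convention: energies are given in electronic energy at B3LYP-D3(BJ)/def2-SVP in the gas phase, unless something else is named, and a barrier is counted from the separated molecules.

Take the shifts to begin with. Keep the basis set and change the functional: going from B3LYP-D3(BJ)/def2-SVP to PBE0-D3(BJ)/def2-SVP//B3LYP-D3(BJ)/def2-SVP, in electronic energy in the gas phase, lowers the barrier, counted from the separated molecules, by 1.7 kcal/mol. Next, change both: going from B3LYP-D3(BJ)/def2-SVP to ωB97X-D/def2-TZVP//B3LYP-D3(BJ)/def2-SVP, in electronic energy in the gas phase, raises the barrier, counted from the separated molecules, by 8.3 kcal/mol.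

What are the barriers themselves, in that same order of levels? For this cycloaddition, the barrier in electronic energy above the separated molecules in the gas phase, always with the saddle point and the minima on both sides as optimised at B3LYP-D3(BJ)/def2-SVP, comes to 14.1 kcal/mol at B3LYP-D3(BJ)/def2-SVP, 12.3 kcal/mol at PBE0-D3(BJ)/def2-SVP and 22.4 kcal/mol at ωB97X-D/def2-TZVP.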